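The forecaster had before it only the drawn structures, the list of bonds that change, and the method to be applied; no energy, no distance and no bond order from the calculation was available to it. The reactant is `N[c:9]1[n:3][cH:1][o:6][cH:8]1`, a five-membered ring holding one oxygen and one nitrogen, with an amino group on C9. The product is `N[C@@H:9]1[N:3]=[CH:1][O+:6]=[C-:8]1`. In the step, C8-H8 breaks and C9-H8 forms, and no other connection between atoms is altered. C8 and C9 are neighbours in the ring, so the reacting atoms C8, C9 and H8 close a ring of three atoms at the transition state. In the product as drawn, C9 carries four substituents, C8 bears a formal negative charge, and O6 next to it bears a formal positive charge.

From this the forecaster reasoned that the ring would give up its cyclic conjugation when C9 becomes saturated. It thought that C8 would be left as a carbene-type centre, supported only by the adjacent oxygen. The forecaster judged that this support and the amino group on C9 would repay only a part of the cost. The product was therefore expected to lie high above the reactant, and the transition state was expected to be late. On geometry, the forecaster pictured the hydrogen bridging the two carbons. It reasoned that a late saddle point should show a forming bond already shorter than the breaking one, with both expected to be stretched beyond an ordinary carbon-hydrogen distance. For the barrier, the forecaster assumed a typical cost for a shift that turns a ring carbon-hydrogen bond into a carbene-type centre, and it expected the oxygen and the amino group to trim that figure somewhat.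

The geometry comes first. The calculation gives a C8-H8 distance of 1.08 Å at the reactant end of the path, and at the other end a C9-H8 distance of 1.11 Å at the product end of the path. Between these two minima, the path has a single stage. At the saddle point, C9-H8 at the transition state, 1.21 Å, is shorter than C8-H8, 1.54 Å. To ask how far each bond has gone, a convention is needed: by bond order is meant the Wiberg bond order in the IAO basis, by charge the IAO charge, at B3LYP-D3(BJ)/def2-SVP. The calculation then gives a bond order of 0.61 for C9-H8 at the transition state and a bond order of 0.27 for C8-H8. In terms of progress, on average the two forming and breaking bonds stand at 72% of their change in bond order, and C8-H8 and C9-H8 are about equally far along at the transition state. The migrating atom appears as H8 with a charge of 0.16 e at the reactant end of the path and as H8 with a charge of 0.22 e at the transition state.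

The question of cost follows. On convention, energies are given in electronic energy at ωB97M-V/def2-TZVP//B3LYP-D3(BJ)/def2-SVP in the gas phase, unless something else is named, and a barrier is counted from the minimum at the reactant end of the path. For the hydrogen shift the calculation gives a barrier of 66.6 kcal/mol in electronic energy above the minimum at the reactant end of the path at ωB97M-V/def2-TZVP//B3LYP-D3(BJ)/def2-SVP in the gas phase. The two ends of the path are separated by a reaction energy of 60.8 kcal/mol in electronic energy between the minima at the two ends of the path at ωB97M-V/def2-TZVP//B3LYP-D3(BJ)/def2-SVP in the gas phase.

The guesses can now be taken one at a time. On the position of the saddle point, the blind forecast that the transition state would be late holds: the saddle point is late. On the forming bond, the blind forecast of 1.30 Å for C9-H8 at the transition state came out 0.09 Å too long, which counts as a hit. On the breaking bond, the forecast of 1.40 Å for C8-H8 came out 0.14 Å too short, which counts as a hit. On the energy, the blind forecast of 68.0 kcal/mol for the barrier in electronic energy above the minimum at the reactant end of the path at ωB97M-V/def2-TZVP//B3LYP-D3(BJ)/def2-SVP in the gas phase came out 1.4 kcal/mol too high, which counts as a hit.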